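`C[Si](C)(C)C[n:1]1[n:5][c:4](C)[o:7][c:9]1=O`

Start with what is attached where: N1 carries a trimethylsilylmethyl group through its methylene carbon, C4 carries a methyl group, and C9 carries a carbonyl oxygen outside the ring. The reaction as drawn is `C[Si](C)(C)C[n:1]1[n:5][c:4](C)[o:7][c:9]1=O>>C[Si](C)(C)C[N-:1][N+:5]#[C:4]C.O=[C:9]=[O:7]`. As drawn, from left to right, this step is a loss of carbon dioxide from a 1,3,4-oxadiazol-2(3H)-one to a nitrile imine.

The left side is one neutral molecule, `C[c:4]1[n:5][n:1](C[Si](C)(C)C)[c:9](=O)[o:7]1`, built on a five-membered ring. Within that ring, the carbonyl carbon C9 stands between N1 and O7, and O7 bridges C9 and C4. The right side holds two molecules. The first, `C[C:4]#[N+:5][N-:1]C[Si](C)(C)C`, is the open-chain nitrile imine, with C4, N5 and N1 in a row, a formal positive charge on N5 and a formal negative charge on N1. The second, `O=[C:9]=[O:7]`, is carbon dioxide, made up of C9, O7 and the carbonyl oxygen.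

Two ring bonds break, C4-O7 and N1-C9, and the drawing shows no new bond between atoms that were previously unconnected. The ring is gone on the product side, with C9 and O7 split off as a unit along with the carbonyl oxygen. C9-O7 rises to a double bond. C4-N5 is drawn double in the ring and triple in the nitrile imine.

The class is one in which one molecule becomes two; for both reaction energies the reactant side's energy is taken off the product side's: a difference between the separate, relaxed molecules of the two sides; a single level serves throughout, B3LYP-D3(BJ)/def2-SVP in the gas phase, for geometries and harmonic frequencies too; 298.15 K, every species an ideal gas at 1 atm. The electronic reaction energy of this step, 50.4 kcal/mol, becomes 34.0 kcal/mol in free energy: the correction amounts to -16.4 kcal/mol. One molecule ends as two, so vibration has turned into free motion: the entropy term alone comes to -13.7 kcal/mol; the rest of the correction, -2.7 kcal/mol, is zero-point energy and thermal enthalpy. Whatever the class, over 8,144 computed steps in which one molecule becomes two, the largest with 24 non-hydrogen atoms, the middle one of the corrections is -15.1 kcal/mol; four in five stay between -17.1 kcal/mol and -13.3 kcal/mol; so a step of no known class is estimated by its electronic reaction energy less 15.1 kcal/mol, with 2.0 kcal/mol as the margin. The margin is too narrow for some kinds of splitting, though, which take off about 18 kcal/mol. Among 111 counted steps of this class the median correction is -16.4 kcal/mol; -16.9 kcal/mol to -15.7 kcal/mol holds four in five; this step lies inside that range. Knowing the class sharpens the estimate: take 16.4 kcal/mol off the electronic reaction energy of a further step to reach the one in free energy, margin 0.7 kcal/mol, as far as that range reaches from the median; what the margin covers is the correction's spread, not the error of a reaction energy. On this step the coarser rule gives 35.3 kcal/mol against 34.0 kcal/mol computed: 1.3 kcal/mol apart, inside the coarser rule's margin of 2.0 kcal/mol. With the class's median, 50.4 kcal/mol less 16.4 kcal/mol, the estimate for this step, 34.0 kcal/mol, meets the computed value to the tenth; the nearer estimate is the class's.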